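`CC(C)CC(C)(C)[S@H+:4][SiH2-:9]>>CC(C)CC(C)(C)[S:4][SiH3:9]`

`CC(C)(c1ccc(Br)cc1)[S@H+:4][SiH2-:9]>>CC(C)(c1ccc(Br)cc1)[S:4][SiH3:9]`

Each of the two reactions drawn here, read from left to right, is a shift of a hydrogen from sulfur to silicon in the Lewis adduct of a silylene with a single thiol molecule, the second half of the insertion into the S-H bond, computed in the gas phase.

A single group separates the two structures: the isobutyl member carries an isobutyl group where the 4-bromophenyl member carries a 4-bromophenyl ring, with the bromine at the ring position opposite the point of attachment. In both members this group stands on a carbon that also bears two methyl groups and is bonded directly to S4. That carbon takes part in none of the drawn bond changes. The varied group thus sits next to a reacting atom and on none of them, with one carbon between it and S4. Each reactant has a sulfur, S4, with a formal positive charge, bonded to that carbon, to H4 and to Si9. Its neighbour Si9 has a formal negative charge and carries two other hydrogens. The same change is drawn in both reactions: the Si9-H4 bond forms and the S4-H4 bond breaks. The Si9-S4 bond is drawn single on both sides of the arrow. Each product is a neutral molecule with no formal charges, in which S4 is bonded to the same carbon and to Si9, and Si9 carries three hydrogens.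

Both members' barriers are counted from the reactant at its lowest located minimum; a gap is called only where it is larger than 1.0 kcal/mol; all barriers here are electronic energies in the gas phase; one set of geometries, from B3LYP-D3(BJ)/def2-SVP, serves both levels.

For the isobutyl member the barrier at B3LYP-D3(BJ)/def2-SVP is 18.6 kcal/mol, for the 4-bromophenyl member it is 17.7 kcal/mol: the two lie 0.9 kcal/mol apart, too close to call.

At ωB97M-V/def2-TZVP, the isobutyl member has a barrier of 22.1 kcal/mol and the 4-bromophenyl member one of 20.6 kcal/mol; the gap is 1.5 kcal/mol, and the lower barrier is the 4-bromophenyl member's.

The change from B3LYP-D3(BJ)/def2-SVP to ωB97M-V/def2-TZVP moves the isobutyl member's barrier by +3.5 kcal/mol and the 4-bromophenyl member's by +2.9 kcal/mol; the 4-bromophenyl member's barrier less the isobutyl member's makes a gap of -0.9 kcal/mol before the change and of -1.5 kcal/mol after, a move of 0.6 kcal/mol.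

With 123 pairs of 117 reactions of this class counted, barriers move by 3.8 kcal/mol in the median, gaps by 0.5 kcal/mol, each taken without its sign; in eight of ten pairs the gap moves by 0.9 kcal/mol at most; of the 50 pairs with a called gap at B3LYP-D3(BJ)/def2-SVP the order is the same at ωB97M-V/def2-TZVP for 42, the other way round for none and too close to call for 8; the class's count takes in this pair too.

With a further pair of the class in view, take the gap at B3LYP-D3(BJ)/def2-SVP as the estimate of the gap at ωB97M-V/def2-TZVP, usually to within 0.9 kcal/mol; the barriers themselves move at least twice as far: 3.8 kcal/mol in the median against 0.5 kcal/mol; how true either level is lies outside these numbers.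

The gap of this pair moves by 0.6 kcal/mol, which lies within the 0.9 kcal/mol that covers eight cases of ten; the order of the two is too close to call at B3LYP-D3(BJ)/def2-SVP and called at ωB97M-V/def2-TZVP, with the 4-bromophenyl member the lower.

How often such an estimate holds was counted on some computed cases of the class; for further cases it may hold less often.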